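The forecaster's first look fell on the reaction as drawn, `C[N:5]=[O:2].O[CH2:8][CH:4](O)[OH:3]>>O[CH:4]=[O:3].C[N:5]([OH:2])[CH2:8]O`. Partner A is `O[CH2:8][CH:4](O)[OH:3]`, which bears O3, C4, H3 and C8, and partner B is `C[N:5]=[O:2]`, which bears O2 and N5. In partner A, O3 carries H3 and sits on C4, and C4 is bonded to C8, the carbon of the hydroxymethyl group. C4 also carries a second hydroxyl group. In partner B, the methyl group stands on N5, and N5 is doubly bonded to O2. One product, `[O:3]=[CH:4]O`, holds C4 and O3, and the other, `C[N:5]([OH:2])[CH2:8]O`, joins C8 to N5 and places H3 on O2. Two bonds form, C8-N5 and H3-O2, and two break, C4-C8 and O3-H3. C4-O3 rises to a double bond and N5-O2 drops to a single bond. The reacting atoms O2, N5, C8, C4, O3 and H3 form a ring of six atoms at the transition state. The methyl group on N5, the second hydroxyl on C4 and the hydroxyl on C8 stand outside this ring.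

The forecaster pictured one concerted transfer around this ring, with partner B accepting C8 at N5 and H3 at O2. It reasoned that a carbon-carbon fragmentation through a cyclic transition state would be demanding even with a reactive nitroso partner. The forecaster thought that cleavage of a sigma bond at a saturated carbon would have to run ahead of the compensation from the new bonds. The forecaster inferred its barrier estimate from that cost. The proton was expected to stand roughly midway between O3 and O2 at the transition state. The forecaster assumed that H3-O2 would be slightly longer than O3-H3 because the proton should trail the reorganisation of the heavy atoms. The forecaster assumed an exothermic step with all bond changes running together; it concluded that the saddle point would lie in the central region of the path.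

In the calculation, the path runs in one stage, and the saddle point carries a single imaginary frequency of 1138i cm-1. Within that mode, of the stretching of the four forming and breaking bonds in the imaginary mode, O3-H3 makes up 50%, and of the stretching of the four forming and breaking bonds in the imaginary mode, H3-O2 makes up 47%. For the two bonds at C8, of the stretching of the four forming and breaking bonds in the imaginary mode, C4-C8 makes up 2%, and of the stretching of the four forming and breaking bonds in the imaginary mode, C8-N5 makes up 0%. The bond that H3 leaves comes next. Partner A enters the path with an O3-H3 distance of 0.98 Å at the reactant end of the path. The saddle point has an O3-H3 distance of 1.19 Å at the transition state; the forecast of 1.15 Å for O3-H3 was 0.04 Å too short, which counts as a hit. On the side of O2, the optimised structure shows an H3-O2 distance of 1.19 Å. The forecast of 1.25 Å for H3-O2 was 0.06 Å too long, which counts as a hit. Next comes an H3-O2 distance of 0.98 Å at the product end of the path. The carbon skeleton offers a C4-C8 distance of 1.53 Å at the reactant end of the path and a C4-C8 distance of 2.27 Å at the transition state. The bond to N5 has a C8-N5 distance of 2.42 Å and a C8-N5 distance of 1.47 Å at the product end of the path.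

By bond order is meant the Wiberg bond order in the IAO basis, by charge the IAO charge, at B3LYP-D3(BJ)/def2-SVP. How far has each bond come at the saddle point? The bond order of C8-N5 at the transition state, 0.29, is smaller than that of H3-O2, 0.44, while the bond order of C4-C8 at the transition state, 0.41, and that of O3-H3, 0.43, are about the same. The remaining ring bonds show C4-O3 with a bond order of 1.33 at the transition state and N5-O2 with a bond order of 1.41. C4-C8 has made 57% of its change in bond order, and C8-N5 has made 30% of its change in bond order. H3-O2 has made 47% of its change in bond order, and O3-H3 has made 47% of its change in bond order. At the transition state, H3-O2 and O3-H3 are about equally far along. On average the four forming and breaking bonds stand at 45% of their change in bond order at the transition state, and the blind forecast that the transition state would be central holds: the saddle point is central.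

What do these shapes cost in energy? Barriers are counted from the complex of the two partners; unless something else is named they are given in electronic energy, in the gas phase, at M06-2X/def2-TZVP//B3LYP-D3(BJ)/def2-SVP. Turning to the two partners, the electronic distortion energy of partner A at B3LYP-D3(BJ)/def2-SVP in the gas phase, 86.4 kcal/mol, is larger than that of partner B, 4.4 kcal/mol. Between the two distorted shapes the calculation finds an electronic interaction energy of -37.9 kcal/mol between the two distorted partners at the transition state at B3LYP-D3(BJ)/def2-SVP in the gas phase. The 86.4 kcal/mol of electronic energy to distort partner A, the 4.4 kcal/mol of electronic energy to distort partner B and the electronic interaction energy of -37.9 kcal/mol between them add up to the barrier of 52.9 kcal/mol in electronic energy above the separated molecules at B3LYP-D3(BJ)/def2-SVP in the gas phase. On the orbital side, the gap from the HOMO of partner A to the LUMO of partner B at B3LYP-D3(BJ)/def2-SVP, 5.2 eV, is smaller than the gap from the HOMO of partner B to the LUMO of partner A at B3LYP-D3(BJ)/def2-SVP, 7.4 eV. For the overall step the computed balance is a reaction energy of -15.3 kcal/mol in electronic energy between the minima at the two ends of the path at M06-2X/def2-TZVP//B3LYP-D3(BJ)/def2-SVP in the gas phase. How high is the step? The calculation gives a 74.5 kcal/mol barrier in electronic energy above the complex of the two partners at M06-2X/def2-TZVP//B3LYP-D3(BJ)/def2-SVP in the gas phase. The blind forecast of 34.0 kcal/mol for the barrier in electronic energy above the complex of the two partners at M06-2X/def2-TZVP//B3LYP-D3(BJ)/def2-SVP in the gas phase was 40.5 kcal/mol too low.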